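The forecaster saw only the drawn structures, the list of bonds that change, and the level and medium of the calculation; it saw no length, no bond order, no charge and no energy. The reactant is `C(CO[CH3:2])N[CH:6]=[O:4]` and the product is `C1CO[CH2:2][C@H:6]([OH:4])N1`. In the reactant a methoxy group stands at one terminus of a chain and a formamide group at the other. C2 is the methyl carbon of the methoxy group and bears H2. C6 is the formyl carbon and is double-bonded to O4. Between reactant and product C2-C6 forms and gives a ring of six atoms, O4-H2 forms, and C2-H2 breaks. C6-O4 drops to a single bond. The product is one molecule, a ring alcohol with the hydroxyl group on C6, next to the ring nitrogen. The four reacting atoms C2, H2, O4 and C6 form a ring of four atoms at the transition state.

The forecaster reasoned that a hydrogen handed from carbon to oxygen in a tight four-centre arrangement should be costly, though it was mistaken in calling that carbon unactivated, since C2 is α to the ether oxygen. It reasoned that the carbon-hydrogen bond is strong and that the hydrogen would have to go by an awkward geometry. The forecaster thought that the conjugation of the formamide would be given up as C6 pyramidalises. The forecaster argued that the ether oxygen next to C2 should weaken the neighbouring carbon-hydrogen bond and should steady positive character at C2. The forecaster judged that the tether would help too, but it expected the folding of the chain to cost something in return. From these reasons it expected a barrier above the values that are usual for pericyclic steps. On the thermochemistry, the forecaster thought that the bonds given up and the bonds won should roughly balance. The forecaster inferred that a balanced step with such a barrier should have both new bonds partly made at the transition state. It expected the new carbon-carbon bond to be longer there than a single bond, and it expected H2 to stand roughly between carbon and oxygen. With neither new bond near its product value, the forecaster concluded that the transition state would be central.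

Bond orders (Wiberg, IAO basis) and IAO charges are ours, at B3LYP-D3(BJ)/def2-SVP on the geometries of the data set of Grambow, Pattanaik and Green, as is any energy named at that level. The saddle point and the energies at ωB97X-D3/def2-TZVP are that set's own: electronic energies in the gas phase, each side as the set optimised it. The set checked that the motion of the imaginary mode fits the bonds that change, and it reports no path followed down from the saddle point.

The geometry of the four-membered ring comes before the energies. The saddle point shows lengths of 2.12 Å for C2-C6 and 1.21 Å for O4-H2 and 1.48 Å for C2-H2 at the transition state. For reference, the calculation gives a C2-H2 distance of 1.10 Å in the reactant. On the other side it gives a C2-C6 distance of 1.55 Å in the product and an O4-H2 distance of 0.96 Å. The bond orders describe the same picture of the saddle point: the calculation gives a bond order of 0.33 for C2-C6 at the transition state, a bond order of 0.38 for O4-H2 and a bond order of 0.29 for C2-H2. For the carbonyl bond it gives a bond order of 1.12 for C6-O4. As shares of each bond's change, C2-C6 stands at 35% of its change in bond order, and O4-H2 stands at 43% of its change in bond order. For the breaking bond, C2-H2 stands at 70% of its change in bond order. On the two bonds to H2: C2-H2 is further along than O4-H2 at the transition state. As an average, the three forming and breaking bonds have made 49% of their change in bond order on average at the transition state. The calculation also gives a synchronicity of 0.79 at the transition state.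

The charges tell how the hydrogen sits between its two partners. The calculation gives a charge of 0.11 e on H2 in the reactant and a charge of -0.17 e on C2. At the saddle point it gives a charge of 0.33 e on H2 at the transition state and a charge of -0.32 e on C2.

The energies come next. The calculation gives a barrier above the reactant that comes to 90.5 kcal/mol. For the step as a whole it gives a reaction energy that comes to 17.2 kcal/mol. At this level the calculation puts the step further uphill than the rough balance that was forecast. For the back reaction it gives a reverse barrier above the product that comes to 73.3 kcal/mol.

The verdicts follow item by item. On the new carbon-carbon bond: the blind forecast of 2.15 Å for C2-C6 at the transition state came out 0.03 Å too long, which counts as a hit. On the new bond to oxygen: the forecast of 1.35 Å for O4-H2 came out 0.14 Å too long, which counts as a hit. On the position of the transition state: the blind forecast that the transition state would be central holds: this is a central transition state. On the barrier: the blind forecast of 62.0 kcal/mol for the barrier came out 28.5 kcal/mol too low.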